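Take the drawing and ask what sits on the reacting atoms. Here is the reaction as drawn: `C[Si](C)(C)c1cccc[c:1]1-[c:5]1[n:7][o:9][c:2](=O)[o:3]1>>C[Si](C)(C)c1cccc[c:1]1[N:7]=[C:5]=[O:3].O=[C:2]=[O:9]`. What does C1 carry? C1 is a carbon of a benzene ring, and it bears the heterocycle through C5. The neighbouring ring carbon carries a trimethylsilyl group, a silicon with three methyl groups on it. The silyl group therefore stands next to a reacting atom and on none of them. The four remaining carbons of the benzene ring each carry a hydrogen.

And the heterocycle? It is a ring of five atoms, two of them carbon, two oxygen and one nitrogen. Walk round it from C5: C5 is bonded to N7, N7 to O9, O9 to C2, C2 to O3, and O3 back to C5. C2 also carries a carbonyl oxygen outside the ring. N7, O9 and O3 bear no groups at all. C5 has one substituent, the benzene ring at C1.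

The step drawn here, read from left to right, is a loss of carbon dioxide from a dioxazolone to an isocyanate (the Lossen type).

What has to happen between the two ends of the drawing? Count the bonds. One bond forms: C1-N7, the new bond from the benzene ring to nitrogen. Three bonds break: C1-C5, N7-O9 and C2-O3. The heterocycle is opened at two places and cut from the benzene ring at a third.

Where does each atom end up? C5 stays on N7 and keeps O3, and C5-O3 rises to a double bond. These three atoms make up the isocyanate group of `C[Si](C)(C)c1cccc[c:1]1[N:7]=[C:5]=[O:3]`, attached through N7 to C1. O9-C2 rises to a double bond as well, and C2 departs with O9 and its carbonyl oxygen as `O=C=O`.

Of the five atoms of the heterocycle, none remains in a ring. What about the trimethylsilyl group? It stays on its ring carbon throughout the drawing, and in the product it stands next to C1, which now bears the nitrogen of the isocyanate.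

Energies are electronic, at B3LYP-D3(BJ)/def2-SVP in the gas phase, counted from the minimum at the reactant end of the path; how far a bond has come means the share made of its change in Wiberg bond order between the path's two ends. The barrier comes to 37.7 kcal/mol, the reaction energy to -48.5 kcal/mol. At the saddle point C1-N7 measures 2.14 Å (bond order 0.19), C1-C5 measures 1.53 Å (bond order 0.84), N7-O9 measures 1.96 Å (bond order 0.34) and C2-O3 measures 2.02 Å (bond order 0.26). At the saddle point the four forming and breaking bonds have come 45% of their way on the mean; its class, 206 steps computed alike, has a median of 45%, with eight of ten from 44% to 46%: this step lies at that median. Up to a reaction energy of -46.1 kcal/mol, their median, these steps make up the more downhill half, with saddle points at a median of 45%; the other half at 45%: within a point of each other: in this class the two halves do not part; this step is of the more downhill half. Taken class by class, 116 classes computed alike: the classes' saddle points lie at a median of 27% in the third with the most downhill median reaction energies (-107.7 kcal/mol to -31.9 kcal/mol), 40% in the middle third, 51% in the third at the uphill end (-6.0 kcal/mol to +37.8 kcal/mol); this step's class, at -46.1 kcal/mol, belongs to the first third; for related steps textbooks know this direction, the more downhill the earlier the saddle point, as the Hammond postulate. A next step of this step's class has one point to allow for around the class's median: eight of ten or more of its steps keep within that.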